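Which groups sit at the reacting atoms? In the first molecule, `CC(=O)OC[CH:9](COC(C)=O)[S:5][S@@:1](C)=[O:6]`, C9 carries the hydrogen H9 and the sulfur S5. S5 is bonded to S1, a sulfinyl sulfur with a methyl group and the oxygen O6. C9 also carries two acetoxymethyl groups, each a methylene bearing an acetoxy oxygen. In the second molecule, `COC(=O)C[CH:9](CC(=O)OC)[S:5][S@@:1](C)=[O:6]`, C9 carries two (methoxycarbonyl)methyl groups instead. Each of their methylene groups bears the carbonyl carbon of an ester.

What happens to these atoms? Both members undergo the same step, drawn here for the first: `CC(=O)OC[CH:9](COC(C)=O)[S:5][S@@:1](C)=[O:6]>>CC(=O)OC[C:9](COC(C)=O)=[S:5].C[S:1][OH:6]`. H9-O6 forms, H9-C9 breaks and S5-S1 breaks. C9-S5 gains double-bond character, and S1-O6 drops to a single bond. At the transition state the reacting atoms form a ring of five atoms. The one change is therefore the group on C9, an atom that gives up H9 in this step.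

What should that change do to the barrier? The forecaster reasoned that H9 would leave with proton-like character and that C9 would carry some negative charge at the transition state. The forecaster reasoned that withdrawing groups next to C9 would make H9 easier to remove and would stabilise that charge. The forecaster argued that an oxygen bonded directly to the methylene would pull electrons through the single bonds more strongly than a carbonyl carbon in the same place. The forecaster concluded that the acetoxymethyl member would have the lower barrier. It guessed a size for the gap as well.

The level is ωB97M-V/def2-TZVP//B3LYP-D3(BJ)/def2-SVP in the gas phase and the energies are given in electronic energy, unless something else is named; a barrier is counted from the reactant at its lowest located minimum. The blind forecast that the acetoxymethyl member would have the lower barrier holds: the barrier in electronic energy above the reactant at its lowest located minimum at ωB97M-V/def2-TZVP//B3LYP-D3(BJ)/def2-SVP in the gas phase for the acetoxymethyl member, 25.0 kcal/mol, is lower than that for the (methoxycarbonyl)methyl member, 26.5 kcal/mol. As for the size of the gap, the blind forecast of 1.5 kcal/mol for the gap by which the acetoxymethyl member would lie below the other, both barriers taken in electronic energy above the reactant at its lowest located minimum at ωB97M-V/def2-TZVP//B3LYP-D3(BJ)/def2-SVP in the gas phase, came out exactly right, which counts as a hit.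

What does the calculation give for the pair? Set side by side, the barrier in electronic energy above the reactant at its lowest located minimum at ωB97M-V/def2-TZVP//B3LYP-D3(BJ)/def2-SVP in the gas phase of the (methoxycarbonyl)methyl member lies 1.5 kcal/mol above that of the acetoxymethyl member.

How far has each bond come at the transition state? Bond orders are Wiberg bond orders in the IAO basis and charges are IAO charges, at B3LYP-D3(BJ)/def2-SVP. The varied group stands on C9. The bonds to ask about next are H9-C9 and its partner H9-O6. H9-O6 and H9-C9 are about equally far along at the transition state of the acetoxymethyl member, and at the transition state of the (methoxycarbonyl)methyl member, H9-O6 and H9-C9 are about equally far along. On the position along the path, the transition state is central in both members.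

What of S5-S1 and the atoms around the ring? Set member beside member, the two members are about the same in the share of its change in bond order that H9-O6 has made, the share of its change in bond order that H9-C9 has made, the share of its change in bond order that S5-S1 has made, the charge on H9, the charge on S5, the charge on S1 and the charge on O6, all at the transition state.

Which charge is still open? That is the one on C9, the atom bearing the varied group. There, the charge on C9 at the transition state of the (methoxycarbonyl)methyl member, -0.22 e, is more positive than that at the transition state of the acetoxymethyl member, -0.25 e.

Where does the step end? Each member ends with a carbon-sulfur double bond at C9 and the small molecule `CSO`. For these two sides, the reaction energy in electronic energy between the separate, relaxed molecules of the two sides at ωB97M-V/def2-TZVP//B3LYP-D3(BJ)/def2-SVP in the gas phase for the acetoxymethyl member, 19.6 kcal/mol, is higher than that for the (methoxycarbonyl)methyl member, 18.0 kcal/mol.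

One question remains, the level behind the barriers. The barrier in electronic energy above the reactant at its lowest located minimum at B3LYP-D3(BJ)/def2-SVP in the gas phase for the acetoxymethyl member, 15.0 kcal/mol, is lower than that for the (methoxycarbonyl)methyl member, 16.4 kcal/mol.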